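Which groups sit on the reacting atoms? The step as drawn is `C/[N:5]=[C:2](\c1ccc(C2CCC2)cc1)[N:6]=[N+:3]=[N-:4]>>C[n:5]1[c:2](-c2ccc(C3CCC3)cc2)[n:6][n:3][n:4]1`. C2 has three neighbours: N5 through a double bond, N6 through a single bond, and a phenyl ring whose para position holds a cyclobutyl group. N5 bears a methyl group. N6 is the inner end of an azide group, the chain N6, N3, N4, with a formal plus charge on N3 and a formal minus charge on N4.

Which atoms can meet? Five atoms form an open chain: N5, C2, N6, N3, N4. N5 and N4 stand at its two ends, and a bond between these ends closes a ring. The methyl group and the phenyl ring are bonded to none of the three azide nitrogens.

What stands on the far side of the arrow? The product `C[n:5]1[n:4][n:3][n:6][c:2]1-c1ccc(C2CCC2)cc1` holds a five-membered ring of four nitrogens and one carbon, and it bears no formal charges as drawn. The methyl group stays on N5, and the phenyl ring stays on C2 with its cyclobutyl group at the para position. No atom is gained or lost, so the step is an isomerisation.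

Which bonds have to change? N5-N4 forms. N5-C2 drops to a single bond. C2-N6 rises to a double bond. N6-N3 drops to a single bond. N4 has one neighbour in the reactant and two in the product. N5 has two neighbours in the reactant and three in the product: the methyl carbon, C2 and N4. C2 keeps the same three neighbours on both sides of the arrow.

How high is the pass between the open chain and the ring?

Energies are electronic, at B3LYP-D3(BJ)/def2-SVP; the barrier is counted from the minimum at the reactant end of the path; each number in a solvent rests on single points at the gas-phase geometries and is set against the gas phase; 0.5 kcal/mol or less counts as about the same. The calculation gives this step a barrier of 13.0 kcal/mol in the gas phase. For acetonitrile, the conductor-like model lowers the barrier by 0.7 kcal/mol; SMD lowers it by 1.3 kcal/mol. For toluene, the conductor-like model lowers the barrier by 0.3 kcal/mol; SMD lowers it by 1.0 kcal/mol: the first counts as about the same as in the gas phase. Between the two solvents in the conductor-like model the barrier differs by 0.4 kcal/mol, which counts as about the same.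

The charges are IAO charges. The labelled atoms are the five of the chain as drawn, the imine nitrogen N5, the imine carbon C2 and the azide nitrogens N6, N3 and N4, and at them N5-N4 forms, N5-C2 and N6-N3 drop to single bonds and C2-N6 rises to a double bond. At the transition state the labelled atoms bear 0.25 e less charge, signs aside, than at the reactant end of the path. Take 100 steps computed alike whose labelled atoms bear over 0.10 e less charge, signs aside, at the transition state: acetonitrile in the conductor-like model lowers the barrier in 31 of them, leaves it about the same in 35 and raises it in 34; this step is among the 31 with the lower barrier; in SMD acetonitrile lowers this step's barrier.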